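The reactant `[CH3:6][NH:3][CH:5](O)[C:7](C)(C)C` is a hemiaminal. Its carbon C5 bears a hydroxyl group, one hydrogen, the amine nitrogen N3 and C7, the quaternary carbon of a tert-butyl group, whose other three substituents are methyl groups. N3 carries one hydrogen in addition to C5 and the methyl carbon C6, and H6 is one of the three hydrogens on C6. The step as drawn is `C[C:7](C)(C)[CH:5](O)[NH:3][CH3:6]>>O[CH-:5][NH+:3]=[CH2:6].C[CH:7](C)C`. The steps of its class are taken from two public data sets and computed anew: those in which the same pattern of bonds between the same elements forms, breaks and changes in order.

One neutral molecule gives two fragments in this step, `[CH2:6]=[NH+:3][CH-:5]O` and `C[CH:7](C)C`. Two bonds break and one forms. C7-C5 breaks, which detaches the tert-butyl group from C5 as a unit with its three methyl groups intact. C6-H6 breaks as well, and the new bond C7-H6 takes H6 from the methyl carbon to the quaternary carbon. In the reactant, C7 and C6 are the two ends of the chain C7, C5, N3, C6, and H6 is attached at the C6 end of that chain. At the saddle point the reacting atoms C5, N3, C6, H6 and C7 form a ring of five atoms. The hydroxyl oxygen and the three methyl groups on C7 have no bond that changes. C6-N3 rises to a double bond, which turns C6 into a methylene end. The new fragment `C[CH:7](C)C` is isobutane, with the former H6 on C7 in the place that C5 held. In `[CH2:6]=[NH+:3][CH-:5]O`, N3 bears a formal positive charge and keeps its hydrogen, while C5 bears a formal negative charge and keeps its hydroxyl group and its hydrogen.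

The geometries come from B3LYP-D3(BJ)/def2-SVP; the barriers, electronic energies in the gas phase, count from the minimum at the reactant end of the path. The barrier of this step: 92.0 kcal/mol at M06-2X/def2-TZVP; 92.8 kcal/mol at ωB97M-V/def2-TZVP; the move, +0.8 kcal/mol. Eight of ten of the 79 steps of its class computed alike show a move between -0.1 kcal/mol and +0.8 kcal/mol, with a median of +0.4 kcal/mol: this step lies at the upper edge of that span. The class's median move, +0.4 kcal/mol, is small: what counts on a next step of this class computed alike is the allowance: the barrier at M06-2X/def2-TZVP with the median added came within 0.5 kcal/mol of the barrier at ωB97M-V/def2-TZVP in eight of ten or more of these steps. For this step too the sum came within the allowance: 92.4 kcal/mol, 0.4 kcal/mol from its barrier at ωB97M-V/def2-TZVP; taken as it is, the barrier at M06-2X/def2-TZVP misses that at ωB97M-V/def2-TZVP by 0.8 kcal/mol; this step is itself among the 79 steps counted.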